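`CC(=O)[CH:2]=[N+:5]=[N-:6].COC(=O)[C:8]#[C:4]C(F)(F)F`

Five atoms carry every change of this step: C2, N5 and N6 of the diazo compound `CC(=O)[CH:2]=[N+:5]=[N-:6]`, and C8 and C4 of the alkyne `COC(=O)[C:8]#[C:4]C(F)(F)F`. At the saddle point these reacting atoms form a ring of five.

What do the drawn structures demand? C2 bears one hydrogen and the acetyl group, and N6 is the terminal nitrogen with the formal negative charge. C8 bears the methyl ester group, C4 the trifluoromethyl group. In the product `COC(=O)[C:8]1=[C:4](C(F)(F)F)[N:6]=[N:5][C@H:2]1C(C)=O` C2 is joined to C8 and N6 to C4. Two bonds form: C2-C8 is a new bond, and N6-C4 is a new bond. No bond is lost outright.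

What happens to the bonds already there? C2-N5 drops to a single bond. The triple bond C8-C4 remains as the double bond between the two ring carbons that bear the ester and the trifluoromethyl group. The whole reaction is `CC(=O)[CH:2]=[N+:5]=[N-:6].COC(=O)[C:8]#[C:4]C(F)(F)F>>COC(=O)[C:8]1=[C:4](C(F)(F)F)[N:6]=[N:5][C@H:2]1C(C)=O`.

Where do the geometries come from? The saddle point and the minima on both sides were optimised once, and the other three levels are single points on those structures. The convention for what comes next: the level is B3LYP-D3(BJ)/def2-SVP in the gas phase and the energies are given in electronic energy, unless something else is named; a barrier is counted from the separated molecules.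

How much of a barrier belongs to the step, and how much to the level at which it is evaluated? By how much does the number differ when the level is exchanged and the structures are kept? These questions are taken one level at a time, starting with the nearest relative of the geometry's own level.

What does leaving out the correction term do, with the basis set kept? In the calculation, set against B3LYP-D3(BJ)/def2-SVP, B3LYP/def2-SVP//B3LYP-D3(BJ)/def2-SVP raises the barrier, counted from the separated molecules, by 9.1 kcal/mol, both in electronic energy in the gas phase.

What of the two levels with another name and another basis set? For the one taken next, set against B3LYP-D3(BJ)/def2-SVP, ωB97M-V/def2-TZVP//B3LYP-D3(BJ)/def2-SVP raises the barrier, counted from the separated molecules, by 3.6 kcal/mol, both in electronic energy in the gas phase.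

And for the remaining level? Here, set against B3LYP-D3(BJ)/def2-SVP, ωB97X-D/def2-TZVP//B3LYP-D3(BJ)/def2-SVP raises the barrier, counted from the separated molecules, by 7.2 kcal/mol, both in electronic energy in the gas phase.

How high, then, is the barrier at each level? At the starting level the computed value is a barrier in electronic energy above the separated molecules at B3LYP-D3(BJ)/def2-SVP in the gas phase that comes to 6.8 kcal/mol.

Next in the same order comes a barrier in electronic energy above the separated molecules at B3LYP/def2-SVP//B3LYP-D3(BJ)/def2-SVP in the gas phase that comes to 15.9 kcal/mol.

The third entry is a barrier in electronic energy above the separated molecules at ωB97M-V/def2-TZVP//B3LYP-D3(BJ)/def2-SVP in the gas phase that comes to 10.4 kcal/mol.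

The series of barriers closes with a barrier in electronic energy above the separated molecules at ωB97X-D/def2-TZVP//B3LYP-D3(BJ)/def2-SVP in the gas phase that comes to 14.0 kcal/mol.

What does closing the ring return? The calculation yields a -52.0 kcal/mol reaction energy in electronic energy between the separate, relaxed molecules of the two sides at B3LYP-D3(BJ)/def2-SVP in the gas phase, and beside it stands a -44.0 kcal/mol reaction energy in electronic energy between the separate, relaxed molecules of the two sides at B3LYP/def2-SVP//B3LYP-D3(BJ)/def2-SVP in the gas phase.

The other two levels have a -54.8 kcal/mol reaction energy in electronic energy between the separate, relaxed molecules of the two sides at ωB97M-V/def2-TZVP//B3LYP-D3(BJ)/def2-SVP in the gas phase and a -51.4 kcal/mol reaction energy in electronic energy between the separate, relaxed molecules of the two sides at ωB97X-D/def2-TZVP//B3LYP-D3(BJ)/def2-SVP in the gas phase.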